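Start with the drawing, `C[C@@H:7]1[CH:5]=[C:1](Oc2ccccc2)[CH2:9][C:2](=O)[O:4]1>>C/[CH:7]=[CH:5]\[C:1](Oc1ccccc1)=[CH2:9].O=[C:2]=[O:4]`, and ask which groups sit on the reacting atoms. The reactant is a six-membered ring. C7 bears a methyl group and is bonded to the ring oxygen O4. C2 is a carbonyl carbon joined to O4 and to the ring methylene C9. C1 bears a phenoxy group, is joined to C9 and holds a double bond to C5, and C5 is joined to C7.

What must change? C9-C2 breaks and C7-O4 breaks, and carbon dioxide leaves. C5-C7 rises to a double bond, C9-C1 rises to a double bond, C2-O4 rises to a double bond, and C1-C5 drops to a single bond.

As drawn, from left to right, this step is a retro-hetero-Diels-Alder loss of carbon dioxide from a 3,6-dihydro-2-pyranone to a diene.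

What could be guessed from the structures alone? The forecaster reasoned that the methyl group should stabilize partial positive charge at C7 as that carbon separates from O4. The phenoxy group on C1 was expected to support the flow of electrons from the ring double bond toward the breaking carbon-oxygen bond. The forecaster concluded that both effects should bring the barrier somewhat under that of the bare parent ring. The forecaster reasoned that the strong second carbon-oxygen bond of carbon dioxide and a conjugated diene should repay the two broken bonds. It expected the products to end up below the reactant in electronic energy.

What has to be fixed before any energy can be trusted? The level is ωB97M-V/def2-TZVP//B3LYP-D3(BJ)/def2-SVP in the gas phase and the energies are given in electronic energy, unless something else is named; a barrier is counted from the reactant at its lowest located minimum.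

How high is the saddle point? The calculation finds a barrier in electronic energy above the reactant at its lowest located minimum at ωB97M-V/def2-TZVP//B3LYP-D3(BJ)/def2-SVP in the gas phase that comes to 42.1 kcal/mol. As to the height of this climb, the blind forecast of 33.0 kcal/mol for the barrier in electronic energy above the reactant at its lowest located minimum at ωB97M-V/def2-TZVP//B3LYP-D3(BJ)/def2-SVP in the gas phase lies 9.1 kcal/mol under the calculated value.

Does the figure depend on where the count begins? The path itself offers a barrier in electronic energy above the minimum at the reactant end of the path at ωB97M-V/def2-TZVP//B3LYP-D3(BJ)/def2-SVP in the gas phase that comes to 40.8 kcal/mol.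

And how much rests on the method? On the geometries optimised at B3LYP-D3(BJ)/def2-SVP, the saddle point's and those of the minima on both sides, the barrier in electronic energy above the reactant at its lowest located minimum in the gas phase comes to 35.5 kcal/mol at B3LYP-D3(BJ)/def2-SVP, 34.6 kcal/mol at B3LYP-D3(BJ)/6-31G(d), 40.6 kcal/mol at PBE0-D3(BJ)/def2-SVP, 39.5 kcal/mol at ωB97X-D/6-311+G(d,p) and 42.1 kcal/mol at ωB97M-V/def2-TZVP. What does each step away from the geometry's own level do? Set against B3LYP-D3(BJ)/def2-SVP, B3LYP-D3(BJ)/6-31G(d)//B3LYP-D3(BJ)/def2-SVP moves the barrier, counted from the reactant at its lowest located minimum, by 0.9 kcal/mol, which counts as about the same, both in electronic energy in the gas phase. Next, set against B3LYP-D3(BJ)/def2-SVP, PBE0-D3(BJ)/def2-SVP//B3LYP-D3(BJ)/def2-SVP raises the barrier, counted from the reactant at its lowest located minimum, by 5.1 kcal/mol, both in electronic energy in the gas phase. Then, set against B3LYP-D3(BJ)/def2-SVP, ωB97X-D/6-311+G(d,p)//B3LYP-D3(BJ)/def2-SVP raises the barrier, counted from the reactant at its lowest located minimum, by 4.0 kcal/mol, both in electronic energy in the gas phase.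

One question remains about the climb: what does a surrounding continuum do to it? Going from the gas phase to a conductor-like polarizable continuum model of acetonitrile at B3LYP-D3(BJ)/def2-SVP, in electronic energy, lowers the barrier, counted from the reactant at its lowest located minimum, by 3.4 kcal/mol, and going from the gas phase to the SMD (solvation model based on density) continuum model of acetonitrile at B3LYP-D3(BJ)/def2-SVP, in electronic energy, lowers the barrier, counted from the reactant at its lowest located minimum, by 2.5 kcal/mol. Going from the gas phase to a conductor-like polarizable continuum model of toluene at B3LYP-D3(BJ)/def2-SVP, in electronic energy, lowers the barrier, counted from the reactant at its lowest located minimum, by 1.7 kcal/mol, while going from the gas phase to the SMD (solvation model based on density) continuum model of toluene at B3LYP-D3(BJ)/def2-SVP, in electronic energy, moves the barrier, counted from the reactant at its lowest located minimum, by 0.8 kcal/mol, which counts as about the same.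

Where does the step lead? The path ends with a reaction energy in electronic energy between the minima at the two ends of the path at ωB97M-V/def2-TZVP//B3LYP-D3(BJ)/def2-SVP in the gas phase that comes to 1.2 kcal/mol. The geometry's own level has a reaction energy in electronic energy between the minima at the two ends of the path at B3LYP-D3(BJ)/def2-SVP in the gas phase that comes to -0.3 kcal/mol. The calculation adds a reaction energy in electronic energy between the separate, relaxed molecules of the two sides at ωB97M-V/def2-TZVP//B3LYP-D3(BJ)/def2-SVP in the gas phase that comes to 5.8 kcal/mol. The blind forecast of -8.0 kcal/mol for the reaction energy in electronic energy between the separate, relaxed molecules of the two sides at ωB97M-V/def2-TZVP//B3LYP-D3(BJ)/def2-SVP in the gas phase lies 13.8 kcal/mol under the calculated value.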